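Two methyl groups and a para-chlorophenyl group sit on the reacting atoms of the step `C[C:7]#[N+:3][O-:9].C/[CH:6]=[N:5]/c1ccc(Cl)cc1>>C[C:7]1=[N:3][O:9][C@H:6](C)[N:5]1c1ccc(Cl)cc1`.

The step drawn here, read from left to right, is a 1,3-dipolar cycloaddition of a nitrile oxide to an imine.

What is each molecule? On the left, `C[C:7]#[N+:3][O-:9]` is the nitrile oxide: a chain of C7, N3 and O9 with a triple C7-N3 bond, a positive formal charge on N3 and a negative one on O9. Its methyl group stands on C7. Beside it, `C/[CH:6]=[N:5]/c1ccc(Cl)cc1` is the imine, whose methyl group and para-chlorophenyl group stand trans across the double N5-C6 bond, the methyl group on C6 and the para-chlorophenyl group on N5. On the right, `C[C:7]1=[N:3][O:9][C@H:6](C)[N:5]1c1ccc(Cl)cc1` is a single neutral molecule with a five-membered ring of C7, N3, O9, C6 and N5.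

Which bonds are new? Two bonds form: C7-N5 joins the carbon end of the nitrile oxide to the imine nitrogen, and O9-C6 joins its oxygen end to the imine carbon.

Which bonds are gone? No pair of bonded atoms comes apart. The triple C7-N3 bond is drawn double on the product side, N5-C6 drops to a single bond, and the formal charges on N3 and O9 are gone.

What does the product side add at the reacting atoms? C6 is a stereocentre there, drawn as one enantiomer; the two molecules on the left hold no stereocentre.

In this class two molecules become one; energies, geometries and harmonic frequencies alike come from B3LYP-D3(BJ)/def2-SVP, gas phase; both reaction energies are differences between the separate, relaxed molecules of the two sides, product side less reactant side. For this step the calculation gives a reaction energy of -39.2 kcal/mol in electronic energy and of -34.9 kcal/mol with zero-point energy: its correction is +4.3 kcal/mol. Zero-point energy is what vibrations hold even at absolute zero; where two molecules join, part of their translation and rotation turns into new vibrations, which add to the product side's zero-point energy. Whatever the class, over 22,029 computed steps in which two molecules become one, the largest with 28 non-hydrogen atoms, the middle one of the corrections is +4.5 kcal/mol; four in five stay between +3.4 kcal/mol and +5.6 kcal/mol; where no class is known, add 4.5 kcal/mol to the electronic reaction energy and keep a margin of 1.1 kcal/mol. That count is mostly of cycloadditions, though, and a whole class of any kind can lie outside its margin. Counting this class alone, 74 steps give a median correction of +4.1 kcal/mol, four in five between +3.5 kcal/mol and +5.0 kcal/mol; this step lies inside that range. With the class known, add 4.1 kcal/mol to a further step's electronic reaction energy to get the one with zero-point energy, with a margin of 0.9 kcal/mol, as far as that range reaches from the median; both margins are on the correction between the two kinds of energy, neither on the level's own error. Here the rule by the count of molecules yields -34.7 kcal/mol and the calculation -34.9 kcal/mol: a gap of 0.2 kcal/mol, inside that rule's margin of 1.1 kcal/mol. The class's rule yields -39.2 kcal/mol plus 4.1 kcal/mol, that is -35.1 kcal/mol, and leaves 0.2 kcal/mol to the computed -34.9 kcal/mol: inside the class's margin of 0.9 kcal/mol; on this step neither rule is the closer.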